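Student: In `CC[C:4](C)=[N+:7]=[N-:3].CC(=O)O[CH:8]=[CH2:5]>>CC[C@@:4]1(C)[N:7]=[N:3][C@@H:8](OC(C)=O)[CH2:5]1`, which bonds change, and where on its path does the saddle point lie?

Tutor: Start with the bonds, read off the atom labels. C4-C5 forms: the diazo carbon C4 joins the methylene end of the alkene, C5. N3-C8 forms: the outer nitrogen N3 joins the other alkene carbon, C8. Those are the two new bonds. Nothing is cut outright, yet two bonds lose order: C4-N7 drops to a single bond, and C5-C8 drops to a single bond. The step drawn here, read from left to right, is a 1,3-dipolar cycloaddition of a diazo compound to an alkene.

Now look at what each molecule brings. The diazo compound `CC[C:4](C)=[N+:7]=[N-:3]` has a chain of three atoms, C4, N7 and N3, with a formal positive charge on N7 and a formal negative charge on N3. C4 bears a methyl group and an ethyl group and has no hydrogen. The alkene `CC(=O)O[CH:8]=[CH2:5]` is vinyl acetate. Its C8 bears one hydrogen and the oxygen of an acetoxy group, while C5 bears two hydrogens.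

The product `CC[C@]1(C)C[C@H](OC(C)=O)N=N1` is a five-membered ring of three carbons and two nitrogens, with the two nitrogens neighbours, joined by a double bond, and with no formal charges left. Walk round it in the labelled form `CC[C@@:4]1(C)[N:7]=[N:3][C@@H:8](OC(C)=O)[CH2:5]1`: from C4 to N7, on to N3, to C8, to C5, and back to C4. C4 now carries four different groups: the methyl group, the ethyl group, N7 and C5. C8 also carries four different groups: its hydrogen, the acetoxy group, N3 and C5. Both centres are drawn with a defined configuration. The acetoxy, methyl and ethyl groups all come through unchanged.

That is the whole change in the drawn structures. For your second question, the calculation followed the path from the saddle point down to both ends.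

Energies are electronic, at B3LYP-D3(BJ)/def2-SVP in the gas phase, counted from the complex of the two partners; how far a bond has come means the share made of its change in Wiberg bond order between the path's two ends. 16.2 kcal/mol up to the saddle point, -28.0 kcal/mol from end to end of the path. At the saddle point C4-C5 measures 2.22 Å (bond order 0.35) and N3-C8 measures 2.31 Å (bond order 0.27). There the two forming bonds have come 32% of their way on the mean; in its class, 657 steps computed alike, the median is 34% and eight of ten lie between 27% and 39%: this step lies inside that span. Halved at the median of their reaction energies, -23.3 kcal/mol, these steps show a median of 32% at the saddle points of the more downhill half and of 37% in the other half: in this class the bonds have come less far at the saddle points of the more downhill steps; this step is of the more downhill half. Its class beside two others computed alike, in the order of their median reaction energies; each gives that median and the median of how far the bonds have come at the saddle points: a 1,3-dipolar cycloaddition of a diazo compound to an alkyne, 233 steps: -44.0 kcal/mol, 27%; this step's class, 657 steps: -23.3 kcal/mol, 34%; a 1,5-shift of an acyl group between the two oxygens of an enol ester of a 1,3-dicarbonyl compound, 73 steps: +0.3 kcal/mol, 50%. Eight of ten or more of the steps of this step's class keep within 7 points of its median; allow for as much on a next step of the class; less far the more downhill that next step is. For steps of this kind the more reliable ωB97M-V/def2-TZVP puts the reaction energy about 8 kcal/mol lower than B3LYP-D3(BJ)/def2-SVP does, which would make it about -36 kcal/mol for this step. At ωB97M-V/def2-TZVP the median reaction energy for this step's class would be about -31 kcal/mol in place of -23.3 kcal/mol.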